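`O=[C:1]1[CH2:3][C:4](c2ncco2)=[C:6](c2ccccc2)[CH2:2][O:5]1`

Two bonds have to be broken in this reaction, C3-C1 and C2-O5, and no bond is made between atoms that were previously unconnected. The other changes concern bonds already present: C3-C4 rises to a double bond, C6-C2 rises to a double bond, O5-C1 rises to a double bond, and C4-C6 drops to a single bond. The whole transformation is written `O=[C:1]1[CH2:3][C:4](c2ncco2)=[C:6](c2ccccc2)[CH2:2][O:5]1>>O=[C:1]=[O:5].c1ccc([C:6]([C:4](c2ncco2)=[CH2:3])=[CH2:2])cc1`.

The reactant, `O=[C:1]1[CH2:3][C:4](c2ncco2)=[C:6](c2ccccc2)[CH2:2][O:5]1`, is one molecule built around a six-membered ring of five carbons and one oxygen. This ring is a cyclic ester. Its carbonyl carbon, C1, carries an unlabelled oxygen outside the ring and is bonded within the ring to O5 and to the methylene carbon C3. Going round from C3, the ring continues to C4, crosses the drawn double bond to C6, reaches the second methylene carbon, C2, and closes at O5.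

Two ring substituents stand on the carbons of that double bond. C4 bears an oxazole ring, attached through the carbon that lies between the oxazole's nitrogen and oxygen, and C6 bears a phenyl group. C3 and C2, each next to one of these substituted carbons, carry two hydrogens apiece and no other group. No hydrogen changes its position in the drawn reaction, and neither aromatic substituent has a bond among those that change.

One molecule gives two. The first product, `O=[C:1]=[O:5]`, is carbon dioxide, made of C1, O5 and the carbonyl oxygen. The second, `[CH2:2]=[C:6]([C:4](=[CH2:3])c1ncco1)c1ccccc1`, is a conjugated diene whose four-carbon chain runs C3, C4, C6, C2. The oxazole ring remains on C4 and the phenyl group on C6, so both substituents sit on the two inner carbons of the chain, while C3 and C2 are its methylene ends.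

38 reactions that we have computed ourselves make up a card of this reaction's class: each, as drawn, a retro-hetero-Diels-Alder loss of carbon dioxide from a 3,6-dihydro-2-pyranone to a diene, each with a path that joins its two ends; all of them start from a 3,6-dihydro-2-pyranone with groups at positions 4 and 5, and have an aryl or hetaryl group as their varied group. Energies are electronic energies at ωB97M-V/def2-TZVP//B3LYP-D3(BJ)/def2-SVP in the gas phase; a barrier counts from the minimum at the reactant end of the path. The card's barriers have a median of 44.5 kcal/mol; eight of ten lie between 43.0 kcal/mol and 48.5 kcal/mol. Tried on its own members, each left out in turn, the median of the others misses the calculated barrier by 1.7 kcal/mol on the mean; 71% of these estimates lie within two kcal/mol. This reaction's own estimate, made without it, is 44.5 kcal/mol. The calculation gives a barrier of 47.6 kcal/mol. That lies inside the span of the card's middle eight tenths. The estimate came out 3.1 kcal/mol too low, a miss larger than the card's mean error of 1.7 kcal/mol. At the saddle point, for C3-C1 eight of ten of the card's reactions have 1.70 Å to 1.78 Å, the card estimates 1.75 Å, and the calculation gives 1.74 Å; for C2-O5 eight of ten of the card's reactions have 2.17 Å to 2.25 Å, the card estimates 2.22 Å, and the calculation gives 2.24 Å. As judged by how far its bonds have changed, the saddle point is central.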